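What is drawn comes first: `CC[c:2]1o[cH:8][cH:9][cH:5]1.FC(F)[CH:6]=[O:4]>>CC[C@:2]12O[C@H:8]([CH:9]=[CH:5]1)[O:4][C@@H:6]2C(F)F`. The furan ring of `CC[c:2]1[cH:5][cH:9][cH:8]o1` carries an ethyl group on C2, and C8, on the other side of the ring oxygen, carries a hydrogen. The aldehyde `[O:4]=[CH:6]C(F)F` carries a difluoromethyl group on C6, the carbonyl carbon bonded to O4. C2-C6 forms, and C8-O4 forms, in the same step. In the other member the aldehyde is `[O:4]=[CH:6]c1ccccc1Cl`, with a 2-chlorophenyl group on C6. The one change stands on C6 itself, an atom that gains a bond.

What should one expect from the structures? The forecaster reasoned that two fluorines next to the carbonyl would pull density out of it and make C6 more electrophilic. It expected no conjugation to be given up in that aldehyde. The aryl ring would conjugate with the carbonyl in the other aldehyde, and that conjugation should be lost as C6 goes tetrahedral. The forecaster judged the ortho chlorine to be a much weaker activator than two fluorines. The forecaster concluded that the difluoromethyl member would have the lower barrier, and it guessed how wide the gap would be.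

Unless something else is named, barriers are counted from the separated molecules and given in electronic energy, in the gas phase, at ωB97M-V/def2-TZVP//B3LYP-D3(BJ)/def2-SVP. The blind forecast that the difluoromethyl member would have the lower barrier holds: the barrier in electronic energy above the separated molecules at ωB97M-V/def2-TZVP//B3LYP-D3(BJ)/def2-SVP in the gas phase for the 2-chlorophenyl member, 22.2 kcal/mol, is higher than that for the difluoromethyl member, 16.4 kcal/mol. As to the width of that gap, the blind forecast of 5.0 kcal/mol for the gap by which the difluoromethyl member would lie below the other, both barriers taken in electronic energy above the separated molecules at ωB97M-V/def2-TZVP//B3LYP-D3(BJ)/def2-SVP in the gas phase, came out 0.8 kcal/mol too small, which counts as a hit. In the calculation, the barrier in electronic energy above the separated molecules at ωB97M-V/def2-TZVP//B3LYP-D3(BJ)/def2-SVP in the gas phase of the difluoromethyl member lies 5.8 kcal/mol below that of the 2-chlorophenyl member.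

What has to be known next is how each transition state is built. The group stands on C6. The bonds to ask about are C2-C6, at the changed atom, and C8-O4. The charges are IAO charges and the bond orders are of Wiberg's kind, in the IAO basis, at B3LYP-D3(BJ)/def2-SVP. At the transition state of the difluoromethyl member, C8-O4 is less advanced than C2-C6. How evenly do the two bonds change? The synchronicity at the transition state of the difluoromethyl member, 0.79, is smaller than that at the transition state of the 2-chlorophenyl member, 0.90.

What of the position along the path and the charges on the carbons? The transition state is central in both members. The two members are about the same in the mean share of their change in bond order that the two forming bonds have made, the charge on C2, the charge on C8 and the charge on C6, all at the transition state. That leaves O4, the atom bonded to C6. The saddle points show a charge of -0.48 e on O4 at the transition state of the difluoromethyl member and a charge of -0.46 e on O4 at the transition state of the 2-chlorophenyl member.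

Where does each step end? The reaction energy in electronic energy between the separate, relaxed molecules of the two sides at ωB97M-V/def2-TZVP//B3LYP-D3(BJ)/def2-SVP in the gas phase for the 2-chlorophenyl member, 1.1 kcal/mol, is higher than that for the difluoromethyl member, -5.6 kcal/mol.

One check remains, on the energies of the geometry optimisation itself. The barrier in electronic energy above the separated molecules at B3LYP-D3(BJ)/def2-SVP in the gas phase for the 2-chlorophenyl member, 21.4 kcal/mol, is higher than that for the difluoromethyl member, 14.0 kcal/mol.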